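I begin with what the forecaster could see. It had the structures, the bonds that change, the level and the medium. It had no number from the calculation. I look at the same drawing: `CC[C@:3]1(C(=O)N(C)C)[CH2:1][C:8](=O)[O:7]1>>CC[C:3](C(=O)N(C)C)=[CH2:1].O=[C:8]=[O:7]`.

As drawn, from left to right, this step is a loss of carbon dioxide from a beta-lactone ([2+2] cycloreversion to an alkene).

I read the drawing atom by atom. The drawn ring has four atoms. It holds C3, C1, C8 and O7. C3 carries an ethyl group and the dimethylamide group. C1 is a methylene carbon. C8 carries the carbonyl oxygen and is bonded to O7. Two ring bonds must break, C1-C8 and C3-O7. C1-C3 rises to a double bond. O7-C8 rises to a double bond in the carbon dioxide.

The forecaster reasoned that C3-O7 would be the weaker and more polar of the two breaking bonds. It expected that bond to loosen first. The forecaster pictured partial positive charge on C3 and partial carboxylate character on the leaving fragment. The forecaster thought the ethyl group would help a little. The forecaster argued that the amide carbonyl would give that charge no support. The forecaster concluded that the barrier should follow from that balance. It expected C3-O7 to be already extended at the transition state. It expected C1-C8 to be less stretched. The forecaster guessed a length for each. The forecaster judged that both bonds would be stretched a good way toward separation. It expected the carbon dioxide fragment to be only partly linear. The forecaster concluded that the transition state would lie in the central region of the path, and that it would be neither clearly early nor clearly late.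

Now I turn to the calculation. I need the convention before any energy. Unless something else is named, an energy here is an electronic energy at ωB97M-V/def2-TZVP on geometries from B3LYP-D3(BJ)/def2-SVP in the gas phase, and a barrier is counted from the reactant at its lowest located minimum. I take the two ends of the step. Between them I find a reaction energy of -6.5 kcal/mol in electronic energy between the separate, relaxed molecules of the two sides at ωB97M-V/def2-TZVP//B3LYP-D3(BJ)/def2-SVP in the gas phase. Then the climb to the saddle point. The calculation gives a 41.4 kcal/mol barrier in electronic energy above the reactant at its lowest located minimum at ωB97M-V/def2-TZVP//B3LYP-D3(BJ)/def2-SVP in the gas phase. The blind forecast of 37.0 kcal/mol for the barrier in electronic energy above the reactant at its lowest located minimum at ωB97M-V/def2-TZVP//B3LYP-D3(BJ)/def2-SVP in the gas phase came out 4.4 kcal/mol too low.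

Now the geometry, bond by bond. I take C1-C8. The optimised structures have a C1-C8 distance of 1.52 Å at the reactant end of the path and a C1-C8 distance of 1.69 Å at the transition state. The forecast of 1.95 Å for C1-C8 came out 0.26 Å too long. Then C3-O7. Here I find a C3-O7 distance of 1.48 Å at the reactant end of the path and a C3-O7 distance of 2.34 Å at the transition state. The forecast of 2.15 Å for C3-O7 came out 0.19 Å too short.

How far has each bond come at that point? The bond orders are of Wiberg's kind, in the IAO basis and the charges are IAO charges, at B3LYP-D3(BJ)/def2-SVP. The breaking bonds stand at a C1-C8 bond order of 0.67 at the transition state and a C3-O7 bond order of 0.12. Next I read a C1-C3 bond order of 1.20 and an O7-C8 bond order of 1.45. C1-C8 stands at 30% of its change in bond order. I turn to the other breaking bond: C3-O7 stands at 86% of its change in bond order. At the transition state, C1-C8 is less advanced than C3-O7. The two breaking bonds have made 58% of their change in bond order on average at the transition state. I also note a synchronicity of 0.51 at the transition state. On the shape of the reaction, the path runs in one stage. That leaves the position of the saddle point: the blind forecast that the transition state would be central holds: the saddle point is central.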